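`Clc1ccc([N:6]=[N+:4]=[N-:2])cc1.C/[CH:9]=[CH:8]\[N+](=O)[O-]`

An azide with a chlorinated benzene ring on N6 meets an alkene with a nitro group on C8 and a methyl group on C9: `Clc1ccc([N:6]=[N+:4]=[N-:2])cc1.C/[CH:9]=[CH:8]\[N+](=O)[O-]>>C[C@@H:9]1[N:6](c2ccc(Cl)cc2)[N:4]=[N:2][C@@H:8]1[N+](=O)[O-]`.

Read the azide from its ring outward. N6 is the nitrogen attached to the benzene ring, where the chlorine atom stands opposite the azide. N4 is the central nitrogen, with a formal positive charge, and N2 is the terminal nitrogen, with a formal negative charge. On the alkene, C8 and C9 each keep one hydrogen, and the methyl and nitro groups are drawn cis across the double bond.

As drawn, from left to right, this step is a 1,3-dipolar cycloaddition of an azide to an alkene.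

Two new bonds appear in the drawing, N6-C9 and N2-C8. The drawn product holds a five-membered ring of three nitrogen atoms and two carbon atoms. C9-C8 and N4-N6 each drop to a single bond. N2-N4 is drawn double in the azide and double in the product. The nitro group now sits on a ring carbon, C8, and the methyl group on its neighbour, C9.

For all that comes next, unless something else is named, barriers are counted from the complex of the two partners and given in electronic energy, in the gas phase, at B3LYP-D3(BJ)/def2-SVP; bond orders are Wiberg bond orders in the IAO basis and charges are IAO charges.

Where on the path does the transition state lie? The transition state comes at 46% of the stretch of the path in which the bonds change. The atoms to look at there are N6 and C9 on one side of the ring, N2 and C8 on the other. 46% into the stretch of the path in which the bonds change, the electronic energy at B3LYP-D3(BJ)/def2-SVP in the gas phase stands at 19.8 kcal/mol above the complex of the two partners; N6-C9 is 2.10 Å long (bond order 0.36), N2-C8 is 2.13 Å long (0.36).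

How far have the two forming bonds come at this point? Early or late is judged here by the bond orders: on average the two forming bonds have come 37% of their way at the transition state (early under 40%, late over 60%), which makes it early; the place on the way, in per cent of the stretch, is a second measure.

Does one of the two bonds stand further on at the transition state? N6-C9 and N2-C8 are about equally far along at the transition state.

How high is the climb to this saddle point? The calculation finds a barrier of 19.8 kcal/mol above the complex of the two partners, in electronic energy at B3LYP-D3(BJ)/def2-SVP in the gas phase. Beside it stands a barrier of 23.1 kcal/mol above the complex of the two partners, in electronic energy at ωB97M-V/def2-TZVP//B3LYP-D3(BJ)/def2-SVP in the gas phase.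

Do N6-C9 and N2-C8 change together along the whole path, or one after the other? Along the path N6-C9 and N2-C8 change together. N6-C9 has made half of its change by 55% of the stretch of the path in which the bonds change, and N2-C8 has made half of its change by 57% of that stretch. The path runs in one stage.

The atoms to watch are once again N6, C9, N2 and C8, now on the far side of the saddle point. 97% into the stretch of the path in which the bonds change, the electronic energy at B3LYP-D3(BJ)/def2-SVP in the gas phase stands at 7.9 kcal/mol below the complex of the two partners; N6-C9 is 1.59 Å long (bond order 0.88), N2-C8 is 1.55 Å long (0.94).

The point at 97% of that stretch is not the path's end: its energy stands 9.3 kcal/mol above the minimum at the product end of the path. The step as a whole comes out with a -17.2 kcal/mol reaction energy between the minima at the two ends of the path, in electronic energy at B3LYP-D3(BJ)/def2-SVP in the gas phase.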